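Question: which bonds change, and between which labelled atoms, in `O=[C:6]=[CH:8]/[CH:1]=[CH:5]\[CH:7]=[CH2:9]>>O=[C:6]1[CH2:9][CH:7]=[CH:5][CH:1]=[CH:8]1`?

C6-C9 has to be made, none of the bonds present has to be broken, and five further bonds change their order. The step drawn here, read from left to right, is a six-electron ring closure of a dienylketene to a cyclohexa-2,4-dienone.

The reactant is an open chain of six carbons with an oxygen at one end, and read from that oxygen the carbons run C6, C8, C1, C5, C7, C9. C6 is the central carbon of the ketene unit: it carries the oxygen by one double bond and C8 by another, and it bears no hydrogen. C8, C1, C5 and C7 each bear one hydrogen. C9 is the methylene end of the chain, with two hydrogens and a double bond to C7. Double bonds stand at C6-C8, C1-C5 and C7-C9, with single bonds at C8-C1 and C5-C7 between them. The C1-C5 double bond is drawn cis, with C8 and C7 on the same side of it. No substituent other than hydrogen stands on the chain.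

C6-C9 forms and joins the two ends of the chain. C6-C8, C1-C5 and C7-C9 each drop to a single bond. C8-C1 and C5-C7 each rise to a double bond. No hydrogen changes its carbon. The product is a ring of six carbons closed by the new bond, in which C6 is a ring ketone carbon and C9 a ring methylene group.

Electronic energies in the gas phase, barriers from the reactant at its lowest located minimum; both levels on geometries from B3LYP-D3(BJ)/def2-SVP.

14.5 kcal/mol at M06-2X/def2-TZVP, 13.8 kcal/mol at ωB97M-V/def2-TZVP: this step's barrier moves by -0.7 kcal/mol between the two.

Of its class 63 steps are computed alike: for them that move has a median of -0.7 kcal/mol, and eight of ten lie between -1.1 kcal/mol and -0.5 kcal/mol: this step lies inside that span.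

For a next step of this class computed alike: add the class's median to the barrier at M06-2X/def2-TZVP and allow for 0.4 kcal/mol: so near the sum came to the barrier at ωB97M-V/def2-TZVP in eight of ten or more of these steps.

Tried on this step: 13.8 kcal/mol expected, 13.8 kcal/mol found at ωB97M-V/def2-TZVP: off by 0.0 kcal/mol, inside the allowance.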